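`CC(N)(C[CH:9](C)C)[C:2](=O)[OH:4]`

Notes to self on the ring where everything happens: at the saddle point the reacting atoms C9, C2, O4 and H9 make a ring of four atoms. The starting acid is `CC(C)CC(C)(N)C(=O)O`, and with labels the step is `CC(N)(C[CH:9](C)C)[C:2](=O)[OH:4]>>CC1(N)C[C:9](C)(C)[C:2]1=O.[OH2:4]`. Reading the labels: C9 is the carbon that carries two methyl groups and H9, C2 is the carboxyl carbon, and O4 is the hydroxyl oxygen on C2. Between C9 and C2 lie a methylene carbon and the carbon that holds the amino group and a methyl group.

What has to happen, from the drawings alone: C9-C2 forms, and that gives the carbocycle of the ketone `C[C:9]1(C)CC(C)(N)[C:2]1=O`. O4-H9 forms, which gives water, `[OH2:4]`. C9-H9 breaks and C2-O4 breaks. Two bonds form and two break, all in the same step.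

Open questions for these notes. How high is the barrier for this exchange of four bonds? What does each level give for it? Which way does each shift go?

Convention before any energy: what follows is electronic energy at B3LYP-D3(BJ)/def2-SVP in the gas phase wherever nothing else is named, with each barrier counted from the minimum at the reactant end of the path. All structures, the saddle point and the minima on both sides, were optimised at this level; each other level is a single point on them.

Starting at the geometry's own level, the step shows an 84.7 kcal/mol barrier in electronic energy above the minimum at the reactant end of the path at B3LYP-D3(BJ)/def2-SVP in the gas phase. On the product side the calculation finds a reaction energy in electronic energy between the minima at the two ends of the path at B3LYP-D3(BJ)/def2-SVP in the gas phase that comes to 29.5 kcal/mol.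

Next, leaving out the dispersion term, I get an 86.3 kcal/mol barrier in electronic energy above the minimum at the reactant end of the path at B3LYP/def2-SVP//B3LYP-D3(BJ)/def2-SVP in the gas phase. Put as a difference, at B3LYP-D3(BJ)/def2-SVP, in electronic energy, the D3(BJ) dispersion term lowers the barrier, counted from the minimum at the reactant end of the path, by 1.6 kcal/mol.

Then the two levels with the other basis set. The first of them has an 88.7 kcal/mol barrier in electronic energy above the minimum at the reactant end of the path at M06-2X/def2-TZVP//B3LYP-D3(BJ)/def2-SVP in the gas phase. As for the shift, set against B3LYP-D3(BJ)/def2-SVP, M06-2X/def2-TZVP//B3LYP-D3(BJ)/def2-SVP raises the barrier, counted from the minimum at the reactant end of the path, by 4.0 kcal/mol, both in electronic energy in the gas phase. Its product side comes with a reaction energy in electronic energy between the minima at the two ends of the path at M06-2X/def2-TZVP//B3LYP-D3(BJ)/def2-SVP in the gas phase that comes to 28.8 kcal/mol.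

The remaining level yields an 87.1 kcal/mol barrier in electronic energy above the minimum at the reactant end of the path at ωB97M-V/def2-TZVP//B3LYP-D3(BJ)/def2-SVP in the gas phase. For the product side there is a reaction energy in electronic energy between the minima at the two ends of the path at ωB97M-V/def2-TZVP//B3LYP-D3(BJ)/def2-SVP in the gas phase that comes to 27.1 kcal/mol. As for its shift, set against B3LYP-D3(BJ)/def2-SVP, ωB97M-V/def2-TZVP//B3LYP-D3(BJ)/def2-SVP raises the barrier, counted from the minimum at the reactant end of the path, by 2.4 kcal/mol, both in electronic energy in the gas phase.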